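The bond to be made in `C[SiH:7](C)[O:4]/[CH:8]=[CH:2]\[CH:1]=[N:5]\c1ccncc1>>C[SiH:7](C)[N:5](c1ccncc1)/[CH:1]=[CH:2]\[CH:8]=[O:4]` is N5-Si7, and the bond to be broken is O4-Si7. Si7 carries two methyl groups and one hydrogen, and these three stay on it from one side of the reaction to the other, so the unit that changes place is a dimethylsilyl group. In the reactant `C[SiH:7](C)[O:4]/[CH:8]=[CH:2]\[CH:1]=[N:5]\c1ccncc1`, Si7 is bonded to O4, and O4 is bonded to C8. C8 is joined to C2 by a double bond, C2 is joined to C1 by a single bond, and C1 is joined to N5 by a double bond. These atoms make a chain of five, O4, C8, C2, C1 and N5, with oxygen and nitrogen at its two ends, and the silicon has to pass from one end to the other. As drawn, O4 and C1 stand cis across the C2-C8 double bond. N5 also bears a six-membered pyridine ring, attached through the ring carbon para to the ring nitrogen. This ring keeps all its bonds as drawn, and its nitrogen carries no silicon on either side. Placing Si7 on N5 with the rest of the chain untouched gives N5 one bond too many for a neutral atom and O4 one too few, so the double bonds have to shift along the chain. C8-O4 rises to a double bond, which makes C8 an aldehyde carbon. C2-C8 drops to a single bond, C1-C2 rises to a double bond, and N5-C1 drops to a single bond. In the product `C[SiH:7](C)[N:5](/[CH:1]=[CH:2]\[CH:8]=[O:4])c1ccncc1`, N5 has three single bonds, to Si7, to C1 and to the pyridine ring, and neither side bears a formal charge. How high is the saddle point between these two structures? Energies are electronic, at B3LYP-D3(BJ)/def2-SVP; the barrier is counted from the minimum at the reactant end of the path; each number in a solvent rests on single points at the gas-phase geometries and is set against the gas phase; 0.5 kcal/mol or less counts as about the same. For the passage of Si7 from O4 to N5, the calculation gives a barrier of 8.1 kcal/mol in the gas phase. Acetonitrile lowers the barrier by 0.6 kcal/mol in the conductor-like model and lowers it by 0.6 kcal/mol in SMD. Toluene lowers the barrier by 0.4 kcal/mol in the conductor-like model and lowers it by 0.2 kcal/mol in SMD: both count as about the same as in the gas phase. Acetonitrile and toluene leave the barrier about where the other does, 0.2 kcal/mol apart, both in the conductor-like model. Charges are IAO charges. The labelled atoms are, as drawn, the oxygen O4, the nitrogen N5, the silicon Si7 and the carbons C1, C2 and C8, and at them N5-Si7 forms, O4-Si7 breaks, C1-C2 and C8-O4 rise to double bonds, and N5-C1 and C2-C8 drop to single bonds. At the transition state the labelled atoms bear about as much charge, signs aside, as at the reactant end of the path. Take 100 steps computed alike whose labelled atoms bear about as much charge, signs aside, at the transition state: acetonitrile in the conductor-like model lowers the barrier in 51 of them, leaves it about the same in 33 and raises it in 16; this step is among the 51 with the lower barrier; in SMD acetonitrile lowers this step's barrier.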